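Study notes, groups at the reacting atoms come first. On the left, the alcohol `C[CH2:6][OH:3]` is ethanol: C6 carries a methyl group, O3, H6 and one further hydrogen, and O3 carries H3. Its partner is the imine `Clc1cccc([N:9]=[CH2:7])c1`: C7 is a methylene end, double-bonded to N9, and N9 carries a benzene ring with a chlorine meta to it. On the right stand acetaldehyde, `C[CH:6]=[O:3]`, and the amine `Clc1cccc([NH:9][CH3:7])c1`. The whole step as drawn: `C[CH2:6][OH:3].Clc1cccc([N:9]=[CH2:7])c1>>C[CH:6]=[O:3].Clc1cccc([NH:9][CH3:7])c1`.

The step drawn here, read from left to right, is an uncatalysed transfer of two hydrogens from an alcohol to an imine.

H6 passes from carbon to carbon: H6-C6 breaks and H6-C7 forms. H3 passes from oxygen to nitrogen: O3-H3 breaks and H3-N9 forms. C6-O3 rises to a double bond. On the right, O3 bears no hydrogen and has C6 as its one partner, and C6 holds the methyl group, one hydrogen and O3. C7-N9 drops to a single bond. C7, with the former H6 beside its two hydrogens, is now a methyl group on N9, and N9 holds that methyl group, the former H3 and the ring.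

The energies are electronic, in the gas phase; a reaction energy is the difference between the separate, relaxed molecules of the two sides; the geometries come from B3LYP-D3(BJ)/def2-SVP and stay the same at both levels. For this step the calculation gives a reaction energy of -11.8 kcal/mol at M06-2X/def2-TZVP and of -12.7 kcal/mol at ωB97M-V/def2-TZVP: a shift of -0.9 kcal/mol. Within the class, over 188 counted steps, shifts run from -1.6 kcal/mol to -0.9 kcal/mol in eight cases of ten, with a median of -1.2 kcal/mol; this step is among those counted and lies at the upper end of that span. For a further step of this class, take 1.2 kcal/mol off the value at M06-2X/def2-TZVP, and the result estimates that step's reaction energy at ωB97M-V/def2-TZVP, with a margin of 0.4 kcal/mol (how far that span reaches from its median); such a margin covers the move from one level to the other and says nothing of the error left at the second. For this step the rule yields -11.8 kcal/mol less 1.2 kcal/mol, that is -13.0 kcal/mol; the calculation at ωB97M-V/def2-TZVP has -12.7 kcal/mol, a gap of 0.3 kcal/mol, inside the margin; without the median shift the two values lie 0.9 kcal/mol apart.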